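`C[CH:3](N)[CH2:8][C:7](N)=O`

I start with the ring of four reacting atoms at the transition state: C3, C8, C7 and H3. I write the step for the amino member: `C[CH:3](N)[CH2:8][C:7](N)=O>>C[C:3](N)=[CH2:8].N[CH:7]=O`. I write the vinyl member beside it: `C=C[C:7](=O)[CH2:8][CH:3](C)N>>C[C:3](N)=[CH2:8].C=C[CH:7]=O`. H3 moves from C3 to C7. C7-H3 forms. C3-H3 breaks. C8-C7 breaks. C3-C8 rises to a double bond. Both members give the same `C=C(C)N`. The other product carries the varied group: `NC=O` for amino, `C=CC=O` for vinyl.

Now the one change. The reactant `C[CH:3](N)[CH2:8][C:7](N)=O` has an amino group on C7. The reactant `C=C[C:7](=O)[CH2:8][CH:3](C)N` has a vinyl group on C7. The group sits on a reacting atom, the one where C7-H3 forms and C8-C7 breaks. What does the change do to the barrier? What does it do to the bonds of the ring at the transition state? What does it do to the end of the step?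

I fix my terms for the energies: barriers are counted from the minimum at the reactant end of the path; unless something else is named they are given in electronic energy, in the gas phase, at ωB97M-V/def2-TZVP//B3LYP-D3(BJ)/def2-SVP. In the calculation, from the vinyl member to the amino member the barrier in electronic energy above the minimum at the reactant end of the path at ωB97M-V/def2-TZVP//B3LYP-D3(BJ)/def2-SVP in the gas phase goes up by 17.3 kcal/mol, from 60.2 kcal/mol to 77.5 kcal/mol.

Now the transition states. I fix my terms for the bonds too: the bond orders are of Wiberg's kind, in the IAO basis, at B3LYP-D3(BJ)/def2-SVP. The amino member shows lengths of 1.29 Å for C7-H3 and 1.89 Å for C3-H3 and 1.57 Å for C8-C7 at the transition state of the amino member. The vinyl member shows lengths of 1.28 Å for C7-H3 and 1.76 Å for C3-H3 and 1.60 Å for C8-C7 at the transition state of the vinyl member.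

I start at C7, the atom that carries the group. Set side by side, the two members are about the same in the C7-H3 distance, the C8-C7 distance and the mean share of their change in bond order that the three forming and breaking bonds have made, all at the transition state. Which of the two bonds on C7 has come further in each member? At the transition state of the amino member, C8-C7 is less advanced than C7-H3, and at the transition state of the vinyl member, C7-H3 is further along than C8-C7.

Now I move round the ring to C3, where C3-H3 breaks. How long is that bond in each member? In the optimised structures, C3-H3 at the transition state of the amino member, 1.89 Å, is longer than that bond at the transition state of the vinyl member, 1.76 Å. Where does it stand against C8-C7? C3-H3 is further along than C8-C7 at the transition state of the amino member, and at the transition state of the vinyl member, C3-H3 is further along than C8-C7.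

How evenly do the three bonds change? On that count, the synchronicity at the transition state of the amino member, 0.58, is smaller than that at the transition state of the vinyl member, 0.64. Where on the path does each saddle point sit? The transition state is central in both members. Where does the step end? By the calculation, the reaction energy in electronic energy between the minima at the two ends of the path at ωB97M-V/def2-TZVP//B3LYP-D3(BJ)/def2-SVP in the gas phase for the vinyl member, 17.6 kcal/mol, is lower than that for the amino member, 20.1 kcal/mol.

Does the C3-H3 distance at the transition state go along with the barrier here?

In this pair the lower barrier in electronic energy above the minimum at the reactant end of the path at ωB97M-V/def2-TZVP//B3LYP-D3(BJ)/def2-SVP in the gas phase goes with the shorter C3-H3 distance at the transition state.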